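Next to the reacting atoms in `CC(=O)N(C)c1ccc[c:1]([C:4](=O)[N:3]=[N+:2]=[N-:9])c1>>CC(=O)N(C)c1ccc[c:1]([N:3]=[C:4]=O)c1.[N:2]#[N:9]` stand a benzene ring and a carbonyl oxygen: ring carbon C1 carries C4, C4 carries that oxygen, and C4 also carries a chain of three nitrogens, N3, N2 and N9.

The step drawn here, read from left to right, is a Curtius rearrangement.

What is the molecule on the left? It is an acyl azide built on a benzene ring. C4 is a carbonyl carbon, bonded to C1, to its oxygen and to N3. N3 is joined to N2, and N2 to the end nitrogen N9; N2 bears a formal positive charge and N9 a formal negative one. In the meta position to C1, the ring carries an amide nitrogen with a methyl group and an acetyl group on it.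

What stands on the right? Two separate molecules: an aryl isocyanate and dinitrogen, which consists of N2 and N9 and bears no formal charge.

Which bonds are new and which are gone? C1-N3 is the new bond, and it ties the ring directly to the nitrogen. C1-C4 breaks, and N3-N2 breaks. C4-N3, drawn single on the left, rises to a double bond. N2-N9 is drawn double on the left and triple on the right.

What does each reacting atom hold on the right? C1 holds N3 where it held C4. N3 holds C1 and C4. C4 holds N3 and its oxygen, with a double bond to each.

All energies are electronic energies in the gas phase; a reaction energy is the difference between the separate, relaxed molecules of the two sides; the geometries come from B3LYP-D3(BJ)/def2-SVP and stay the same at both levels.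

This step's reaction energy reads -44.1 kcal/mol at B3LYP-D3(BJ)/def2-SVP and -48.8 kcal/mol at B3LYP-D3(BJ)/def2-TZVP: a shift of -4.7 kcal/mol.

For this class (224 counted steps), shifts run from -5.4 kcal/mol to -4.5 kcal/mol in eight cases of ten, with a median of -4.8 kcal/mol; this step, one of those counted, lies inside that span.

As to a further step of the class, its reaction energy at B3LYP-D3(BJ)/def2-SVP less 4.8 kcal/mol stands for the one at B3LYP-D3(BJ)/def2-TZVP; 0.6 kcal/mol is the margin (how far that span reaches from its median); that margin is on the change of level alone.

Applied to this step, the rule turns -44.1 kcal/mol into -48.9 kcal/mol (less 4.8 kcal/mol), where B3LYP-D3(BJ)/def2-TZVP gives -48.8 kcal/mol, 0.1 kcal/mol away, inside the margin.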